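`O=[c:9]1[n:8][cH:7][nH]c[cH:4]1`

Let us start with the bonds. C4-C7 forms and C9-C4 breaks; those are the only connections that are made and lost as drawn. We write the reactant, `O=[c:9]1[n:8][cH:7][nH]c[cH:4]1`, as a six-membered ring in which the carbonyl carbon C9 has C4 on one side and N8 on the other, and N8 in turn is joined to C7. In the product, `O=[C:9]=[N:8][C@H:7]1NC=[CH:4]1`, C9 has left the ring. It hangs on N8 as the middle atom of an isocyanate group, and C7 now carries N8 outside a four-membered ring that holds C7, the nitrogen with its hydrogen, one further carbon and C4.

So C4 gives up one carbon neighbour and takes another, and we can trace the atoms involved on the board: C4, C7, N8, C9. At the saddle point these reacting atoms form a ring of four atoms.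

Now for what is open. How high is the barrier for this exchange of partners at C4? And how does that number depend on the level at which we evaluate it, when the saddle point and the minima on both sides are optimised only once? Before any energy goes on the board we fix our convention: the level is B3LYP-D3(BJ)/def2-SVP in the gas phase and the energies are given in electronic energy, unless something else is named; a barrier is counted from the minimum at the reactant end of the path.

We take the shifts before the absolute values, one level after another. For the first of the other levels, set against B3LYP-D3(BJ)/def2-SVP, M06-2X/def2-TZVP//B3LYP-D3(BJ)/def2-SVP lowers the barrier, counted from the minimum at the reactant end of the path, by 2.6 kcal/mol, both in electronic energy in the gas phase. For the next one, set against B3LYP-D3(BJ)/def2-SVP, ωB97M-V/def2-TZVP//B3LYP-D3(BJ)/def2-SVP lowers the barrier, counted from the minimum at the reactant end of the path, by 4.7 kcal/mol, both in electronic energy in the gas phase.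

With the shifts written down, we can put the barriers themselves next to the drawing, in the same order of levels: keeping the structures of the saddle point and of the minima on both sides as B3LYP-D3(BJ)/def2-SVP gave them, the barrier in electronic energy above the minimum at the reactant end of the path in the gas phase is 92.4 kcal/mol at B3LYP-D3(BJ)/def2-SVP, 89.9 kcal/mol at M06-2X/def2-TZVP and 87.8 kcal/mol at ωB97M-V/def2-TZVP.

What does the step cost from one minimum to the other? At the geometry's own level the calculation yields a 43.2 kcal/mol reaction energy in electronic energy between the minima at the two ends of the path at B3LYP-D3(BJ)/def2-SVP in the gas phase. The single points on the same structures return a 40.3 kcal/mol reaction energy in electronic energy between the minima at the two ends of the path at M06-2X/def2-TZVP//B3LYP-D3(BJ)/def2-SVP in the gas phase. Beside it we write a 40.1 kcal/mol reaction energy in electronic energy between the minima at the two ends of the path at ωB97M-V/def2-TZVP//B3LYP-D3(BJ)/def2-SVP in the gas phase.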